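`C[C@@H:6](C1OCCO1)[C:3](=O)[CH:7]=[N+:2]=[N-:9]>>C[C@@H:6](C1OCCO1)[CH:7]=[C:3]=O.[N:2]#[N:9]`

`CC(C)(C)[C@@H:6](C)[C:3](=O)[CH:7]=[N+:2]=[N-:9]>>CC(C)(C)[C@@H:6](C)[CH:7]=[C:3]=O.[N:2]#[N:9]`

One class holds both reactions shown: taken from left to right as drawn, either one is a Wolff rearrangement.

The two reactions differ in one group on C6: the 1,3-dioxolan-2-yl member carries there a five-membered ring of three carbons and two oxygens, attached through the ring carbon between the two oxygens, and the tert-butyl member carries a carbon bearing three methyl groups. The left-hand side of each reaction is one molecule. In it C6 bears a methyl group, a hydrogen, the varied group and the carbonyl carbon C3; C3 is bonded to C7, which carries one hydrogen and the chain of N2 and N9, with a positive formal charge on N2 and a negative one on N9. The right-hand side of each reaction is two molecules: an open chain in which C7 is doubly bonded to C3 and C3 doubly bonded to its oxygen, and dinitrogen, built from N2 and N9. In both members C6-C7 is a new bond, while C6-C3 and C7-N2 are lost. C3-C7 rises to a double bond, and N2-N9, double on the left-hand side, is triple on the right-hand side. On both sides the varied group stands directly on C6, an atom whose bonds change.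

Neither kind of energy has structures of its own: structures and harmonic frequencies are those of B3LYP-D3(BJ)/def2-SVP; the four reaction energies are computed at B3LYP-D3(BJ)/def2-SVP for the gas phase; reaction energies are ranked with their signs, the more negative being the lower, and not ranked at 1.0 kcal/mol or less apart; either member's reaction energy is a difference between the separate, relaxed molecules of the two sides: right-hand side less left-hand side; the conditions behind a free energy are an ideal gas at 1 atm for each molecule, and 298.15 K; one molecule ends as two in both reactions: translation and rotation are gained at the cost of vibration, a gain of entropy that the free energy counts and the electronic energy does not.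

In electronic energy the 1,3-dioxolan-2-yl member shows a reaction energy of -23.1 kcal/mol, the tert-butyl member one of -21.3 kcal/mol; the difference comes to 1.8 kcal/mol, and the lower value belongs to the 1,3-dioxolan-2-yl member.

The 1,3-dioxolan-2-yl member has a reaction energy of -35.6 kcal/mol in free energy, the tert-butyl member one of -34.6 kcal/mol; the two differ by 1.0 kcal/mol: too close to call.

The difference, the tert-butyl member's reaction energy less the 1,3-dioxolan-2-yl member's, is itself a reaction energy: that of a formal exchange, the tert-butyl member's reaction run forwards and the 1,3-dioxolan-2-yl member's run backwards.

The step from electronic energy to free energy changes the reaction energy of the 1,3-dioxolan-2-yl member by -12.5 kcal/mol and that of the tert-butyl member by -13.3 kcal/mol: the difference goes from +1.8 kcal/mol to +1.0 kcal/mol, a change of 0.8 kcal/mol.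

The count for this class covers 135 pairs built from 108 reactions: a reaction energy shifts by 12.5 kcal/mol in the median, a difference by 0.4 kcal/mol (sizes only); eight in ten differences change by 0.7 kcal/mol at most; ranking is possible in electronic energy for 63 pairs: in free energy the ranking comes out the same in 48, opposite in none, too close to call in 15; this pair was itself counted.

For a pair of the class that was not counted, the difference in free energy can be put equal to the one in electronic energy, a rule that is off by 0.7 kcal/mol or less eight times out of ten; of the 63 ranked pairs the ranking survives in 48; for a single reaction energy the median shift is 12.5 kcal/mol, two times the difference's 0.4 kcal/mol or more; what is measured is the change of the kind of energy, not the error of the harmonic treatment.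

This pair: a change of 0.8 kcal/mol in the difference, outside the 0.7 kcal/mol that covers eight pairs in ten; and a ranking is possible in electronic energy (the 1,3-dioxolan-2-yl member lower) but not in free energy.

How often such an estimate holds was counted on some computed cases of the class; for further cases it may hold less often.

With the geometries unchanged, a better level, ωB97M-V/def2-TZVP, gives electronic reaction energies of -35.0 kcal/mol for the 1,3-dioxolan-2-yl member and -32.8 kcal/mol for the tert-butyl member.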